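`CO[C:9]1=[N:5][C@@H:8](c2c(F)c(F)c(F)c(F)c2F)[CH2:3]1`

A methoxy group sits on C9 and a pentafluorophenyl ring sits on C8 in the step as drawn, `CO[C:9]1=[N:5][C@@H:8](c2c(F)c(F)c(F)c(F)c2F)[CH2:3]1>>CO[C:9](/[N:5]=[CH:8]/c1c(F)c(F)c(F)c(F)c1F)=[CH2:3]`. The step drawn here, read from left to right, is a four-electron ring opening of a 1-azetine.

The reactant, `CO[C:9]1=[N:5][C@@H:8](c2c(F)c(F)c(F)c(F)c2F)[CH2:3]1`, is a neutral molecule built around a four-membered ring of three carbons and one nitrogen. Walking round that ring gives C9, N5, C8 and C3, with C3 joined back to C9. C9 carries the double bond to N5, and the oxygen of the methoxy group hangs directly on that carbon. N5 has two neighbours, C9 and C8, and bears neither a hydrogen nor a substituent. C8 is the one stereocentre of the molecule: it holds a hydrogen and the aryl ring, which has fluorine on all five of its free positions, so both carbons next to the point of attachment bear fluorine. C3 is a plain methylene, with two hydrogens and no substituent.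

Four bonds change, all among these labelled atoms. C3-C8 breaks, and that is the one bond lost outright; no bond forms between atoms that were apart. C3-C9 rises to a double bond, N5-C8 rises to a double bond, and C9-N5 drops to a single bond. The product, `[CH2:3]=[C:9](/[N:5]=[CH:8]/c1c(F)c(F)c(F)c(F)c1F)OC`, is an open chain with the four-membered ring gone. C3 is now a terminal methylene on C9, and C8 is a stereocentre no longer, with its hydrogen and aryl ring on the new double bond to N5.

B3LYP-D3(BJ)/def2-SVP, gas phase, for energies, geometries and harmonic frequencies alike; in this class one molecule passes through the saddle point, and both barriers count from the reactant at its lowest located minimum. Vibrations keep half a quantum each even at absolute zero: the zero-point energy; its change on the way to the saddle point goes into the barrier. 31.9 kcal/mol in electronic energy, 29.9 kcal/mol with zero-point energy: a correction of -2.0 kcal/mol. 329 reactions of the class are counted: their median correction is -1.8 kcal/mol, and four of five run from -2.1 kcal/mol to -1.5 kcal/mol. For a further reaction of the class: its electronic barrier less 1.8 kcal/mol, margin 0.3 kcal/mol: enough in at least four of five counted reactions. What the median correction gives here, 30.1 kcal/mol, misses the computed 29.9 kcal/mol by 0.2 kcal/mol: inside the margin.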